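The ring of atoms in which the bonds change has five members, and the reaction as drawn shows where they come from: `CC[N+:8](=[CH2:1])[O-:4].Clc1cccc([C:2]#[N:5])c1>>CC[N:8]1[CH2:1][N:5]=[C:2](c2cccc(Cl)c2)[O:4]1`. As drawn, from left to right, this step is a 1,3-dipolar cycloaddition of a nitrone to a cyano group.

The left side holds two separate molecules. One is the nitrone, with a formal plus charge on N8 and a formal minus charge on O4. C1 is its methylene end, carrying two hydrogens, and N8 bears an ethyl group. The other molecule is a benzene ring with a chlorine atom and the cyano group meta to each other. C2 is the cyano carbon, attached to that benzene ring, and N5 is the cyano nitrogen, which carries no substituent. The right side is one neutral molecule, with no formal charges drawn, and its ring runs N8, C1, N5, C2, O4 and back to N8. Two bonds form: C1-N5 joins the methylene end of the nitrone to the cyano nitrogen, and O4-C2 joins the nitrone oxygen to the cyano carbon. C1-N8 drops to a single bond. N5-C2, a triple bond on the left, is a double bond on the right, inside the new ring. No bond breaks as drawn, and no atom departs.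

In this class two molecules become one; the level is B3LYP-D3(BJ)/def2-SVP in the gas phase, for geometries and harmonic frequencies too; both reaction energies are taken between the separate, relaxed molecules of the two sides, the reactant side's energy being taken off the product side's; each species counts as an ideal gas at 1 atm, 298.15 K; what is called the entropy term is minus the temperature times the change of entropy: plus where entropy is lost, minus where it is gained. This step's reaction energy: -29.1 kcal/mol in electronic energy, -12.0 kcal/mol in free energy; the correction is +17.1 kcal/mol. +14.4 kcal/mol is the entropy term by itself: two freely moving molecules have become one, which trades translation and rotation for vibration; the remaining +2.7 kcal/mol of the correction comes from zero-point energy and thermal enthalpy. Whatever the class, over 30,148 computed steps in which two molecules become one, the largest with 28 non-hydrogen atoms, the corrections have +18.1 kcal/mol as their median, and four in five of them lie from +16.0 kcal/mol to +19.8 kcal/mol; without a class to go by, the rule by the count of molecules gives the estimate: the electronic reaction energy plus 18.1 kcal/mol, with a margin of 2.1 kcal/mol. That margin comes from the classes counted, most of them cycloadditions, and does not hold for every class: many steps that join two molecules add only about 15 kcal/mol. In this class by itself 69 steps are counted: a median correction of +16.5 kcal/mol, with four in five from +15.8 kcal/mol to +17.2 kcal/mol; the step told here stands inside that range. For a further step of the class: add 16.5 kcal/mol to its electronic reaction energy to obtain the one in free energy; margin 0.7 kcal/mol, that range's farthest reach from its median, which covers at least four in five of the counted steps; what the margin covers is the correction's spread, not the error of a reaction energy. On this step, by the count of molecules alone, -29.1 kcal/mol plus 18.1 kcal/mol gives -11.0 kcal/mol, which lies 1.0 kcal/mol from the computed -12.0 kcal/mol: inside the count's margin of 2.1 kcal/mol. By the class's rule the estimate is -29.1 kcal/mol plus 16.5 kcal/mol, or -12.6 kcal/mol: a gap of 0.6 kcal/mol to the computed -12.0 kcal/mol, inside that rule's margin of 0.7 kcal/mol; on this step the class's rule is the closer of the two.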